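Where along its path does the saddle point of this step lie, and does the step stand with the others of its class?

Begin at the reactant end of the path, where no bond has started to change yet. The step as drawn is `CNC(=O)[C@@H]1C[C@H:9]2[CH:4]=[N:6][C@:8]1(C)[N:2]=[N:1]2>>CNC(=O)[C@@H]1C[CH:9]=[CH:4][N:6]=[C:8]1C.[N:1]#[N:2]`. The step drawn here, read from left to right, is a retro-Diels-Alder loss of dinitrogen from the bicyclic adduct of an azine and an alkene.

Take the reactant `CNC(=O)[C@@H]1C[C@H:9]2[CH:4]=[N:6][C@:8]1(C)[N:2]=[N:1]2` atom by atom. C8 and C9 are its two bridgeheads, and three bridges of two atoms each run between them. In the first bridge, N2 stands on C8 and N1 stands on C9, and the two nitrogens share a double bond. In the second bridge, N6 stands on C8 and C4 stands on C9, and these two atoms also share a double bond. The third bridge is all carbon: a methylene group stands on C9, and a carbon bearing the methylamide group stands on C8. Any two of the bridges, with C8 and C9, make a ring of six atoms.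

Now the groups. C8 carries a methyl group and no hydrogen. C9 carries one hydrogen, and so does C4, while N6, N1 and N2 carry none. The methylamide group stands on none of the atoms with labels. Its carbon is the neighbour of C8, and the methylene group is the neighbour of C9.

Two bonds break, C8-N2 and N1-C9. That releases the first bridge as dinitrogen, `[N:1]#[N:2]`, and N2-N1 rises to a triple bond. In the remaining ring, C8-N6 rises to a double bond, C9-C4 rises to a double bond, and C4-N6 drops to a single bond.

The product `CNC(=O)[C@@H]1C[CH:9]=[CH:4][N:6]=[C:8]1C` has one ring of six atoms: C8, N6, C4, C9, the methylene carbon and the carbon bearing the methylamide group. The methyl group is still on C8, and C4 and C9 each keep their hydrogen. The bonds of the methylene carbon and of the methylamide carbon are drawn alike on both sides. That second carbon is a stereocentre at both ends of the step, whereas C8 and C9 are stereocentres in the reactant alone.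

A bond's progress is the share made of its change in Wiberg bond order from end to end of the path; the energies, electronic, in the gas phase, at B3LYP-D3(BJ)/def2-SVP, count from the minimum at the reactant end of the path.

The step has a barrier of 8.4 kcal/mol and a reaction energy of -33.7 kcal/mol.

The saddle point in numbers: C8-N2 1.84 Å (bond order 0.55) and N1-C9 1.83 Å (bond order 0.57).

At the saddle point the two breaking bonds have come 40% of their way on the mean; its class, 376 steps computed alike, has a median of 39%, with eight of ten from 36% to 42%: this step lies inside that span.

Halved at the median of their reaction energies, -35.3 kcal/mol, these steps show a median of 38% at the saddle points of the more downhill half and of 39% in the other half: within a point of each other: in this class the two halves do not part; this step is of the less downhill half.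

Its class beside two others computed alike, in the order of their median reaction energies; each gives that median and the median of how far the bonds have come at the saddle points: this step's class, 376 steps: -35.3 kcal/mol, 39%; a 1,3-dipolar cycloaddition of a nitrile oxide to an imine, 49 steps: -33.2 kcal/mol, 24%; a 1,3-shift of a silyl group from carbon to oxygen, 171 steps: -7.8 kcal/mol, 54%.

A next step of this step's class has 3 points to allow for around the class's median: eight of ten or more of its steps keep within that.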